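What could the forecaster see, and what not? It saw the structures, the bonds that change, the level and the medium. It saw no number of the calculation.

What do the structures show? The step runs `C[SiH:2](C)[C:3](c1cccc(C#N)c1)=[O:9]>>C[SiH:2](C)[O:9][C:3]c1cccc(C#N)c1`. As drawn, from left to right, this step is a 1,2-shift of silicon from carbon to oxygen in an acylsilane. In the reactant Si2 is bonded to two methyl groups, a hydrogen and C3, and C3 carries O9 and an aryl ring with a cyano group on it. In the product Si2 is bonded to O9, and C3 has O9 and the ring as its two neighbours. Si2-O9 forms and Si2-C3 breaks in the same step, and C3-O9 drops to a single bond.

What should such a step look like from the structures alone? The forecaster argued that the strong new silicon-oxygen bond should help the shift. It reasoned that a free carbene would be far less stable than a carbonyl compound, so the step should run uphill. The forecaster concluded that the transition state should be late and should look like the carbene. It expected Si2-C3 to be stretched already at that point and Si2-O9 to be close to forming. It guessed a length for each of the two bonds. It guessed a barrier by weighing the strong new bond against the carbene.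

What does the saddle point look like? The calculation locates one with a single imaginary frequency of 173i cm-1. Si2-O9 makes up 48% of the stretching of the two forming and breaking bonds in the imaginary mode, and Si2-C3 makes up 52% of the stretching of the two forming and breaking bonds in the imaginary mode.

How long is the breaking bond? The computed structures have Si2-C3 at 1.95 Å at the reactant end of the path and Si2-C3 at 2.05 Å at the transition state. The forecast of 2.30 Å for Si2-C3 came out 0.25 Å too long.

And the new bond? The path ends with Si2-O9 at 1.74 Å at the product end of the path, and the saddle point has Si2-O9 at 1.87 Å at the transition state. The forecast of 1.86 Å for Si2-O9 came out 0.01 Å too short, which counts as a hit.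

What happens to the charge on the three reacting atoms? The terms come first: bond orders are Wiberg bond orders in the IAO basis and charges are IAO charges, at B3LYP-D3(BJ)/def2-SVP. The silicon atom has 0.88 e on Si2 at the reactant end of the path and 1.10 e on Si2 at the transition state. For the carbon atom, the calculation has 0.12 e on C3 at the reactant end of the path and 0.02 e on C3 at the transition state. The oxygen atom carries -0.39 e on O9 at the reactant end of the path and -0.47 e on O9 at the transition state.

How far have the bonds come at the saddle point? The optimised structure has a bond order of 0.41 for Si2-O9, a bond order of 0.49 for Si2-C3 and a bond order of 1.56 for C3-O9. Si2-O9 stands at 59% of its change in bond order. Si2-C3 stands at 44% of its change in bond order. On average the two forming and breaking bonds stand at 51% of their change in bond order. The blind forecast that the transition state would be late does not hold: this is a central transition state.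

How far apart do the two ends of the step lie? One convention covers the energies from here on: unless the sentence names something else, read every energy as electronic energy with zero-point energy at ωB97M-V/def2-TZVP on geometries from B3LYP-D3(BJ)/def2-SVP in the gas phase and every barrier as measured from the minimum at the reactant end of the path. The calculation separates the two ends by a reaction energy of 23.2 kcal/mol between the minima at the two ends of the path, in electronic energy with zero-point energy at ωB97M-V/def2-TZVP//B3LYP-D3(BJ)/def2-SVP in the gas phase.

How does a surrounding medium act on the climb? Two of the continuum treatments serve as examples here. The barrier, counted from the reactant at its lowest located minimum, rises by 1.1 kcal/mol on the way from the gas phase into a conductor-like polarizable continuum model of acetonitrile, at B3LYP-D3(BJ)/def2-SVP, in electronic energy. The barrier, counted from the reactant at its lowest located minimum, moves by 0.4 kcal/mol on the way from the gas phase into the SMD (solvation model based on density) continuum model of toluene, at B3LYP-D3(BJ)/def2-SVP, in electronic energy: the two values count as about the same.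

How high is the saddle point itself? Five methods are applied to the same geometries, and the one that the forecast speaks to stands at the end. The barrier in electronic energy with zero-point energy above the minimum at the reactant end of the path in the gas phase, always with the saddle point and the minima on both sides as optimised at B3LYP-D3(BJ)/def2-SVP, comes to 35.8 kcal/mol at B3LYP-D3(BJ)/def2-SVP, 31.9 kcal/mol at B3LYP/6-31G(d), 33.1 kcal/mol at M06-2X/6-311+G(d,p), 35.4 kcal/mol at PBE0-D3(BJ)/def2-SVP and 28.9 kcal/mol at ωB97M-V/def2-TZVP. The blind forecast of 30.0 kcal/mol for the barrier in electronic energy with zero-point energy above the minimum at the reactant end of the path at ωB97M-V/def2-TZVP//B3LYP-D3(BJ)/def2-SVP in the gas phase came out 1.1 kcal/mol too high, which counts as a hit.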